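Let us put the step on the board: `C1(=O)c2c(C(C=C1C)=O)c([cH:2][cH:6]c2O)OC.[C:4](F)(F)F>>[C:4](F)(F)([C@H:2]1C(=C2C(C(=O)C(=CC2=O)C)=C(O)[CH:6]1)OC)F`. Look at C2: it carries one hydrogen, and its two ring neighbours are C6 and the carbon that bears the methoxy group. C6 carries one hydrogen as well, and its other ring neighbour is the carbon that bears the hydroxy group. The two remaining carbons of this six-membered ring are shared with the other ring, and each of them bears a carbonyl group. The incoming partner is the trifluoromethyl radical, with its three fluorines on C4.

The drawing shows an addition of a small carbon radical to a carbon of a six-membered aromatic ring.

What has to change? One new bond, C2-C4, forms, and nothing breaks in the drawing. In the product C2 carries its hydrogen and the trifluoromethyl group, C2-C6 turns into a single bond, and C6 is drawn as the radical centre.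

We have two questions for the transition state. How far apart are C2 and C4 there, and how long is C2-C6? The computation finds a C2-C4 distance of 2.26 Å at the transition state and C2-C6 measuring 1.39 Å in the transition state. To read those lengths, we need the neighbouring pictures on the board. We write up C2-C6 measuring 1.37 Å at the reactant end of the path. The other side of the board carries C2-C4 of length 1.54 Å at the end of the path and C2-C6 measuring 1.49 Å at the path's end.

Now we turn to energy, and one note goes on the board: counting starts at the separate molecules, with gas-phase electronic energy. The neural network potential OrbMol v2 provided geometries and energies.

How high is the barrier to forming C2-C4? Adding the radical to C2 costs a 2.1 kcal/mol barrier. And how do the two sides compare? For them we write down a reaction energy of -26.4 kcal/mol between the isolated, relaxed molecules of the two sides. The path was traced from one starting conformer. The potential imitates ωB97M-V with def2-TZVPD. The energy of the separated reactants was raised by four tenths of a kcal/mol, to match DFT on related steps.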